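`N#CCC[C:4]1([Cl:6])[N:1]=[N:7]1>>N#CCC[C:4][Cl:6].[N:1]#[N:7]`

`FC(F)(F)OC[C:4]1([Cl:6])[N:1]=[N:7]1>>FC(F)(F)OC[C:4][Cl:6].[N:1]#[N:7]`

Taken from left to right as drawn, each of the two reactions is a loss of dinitrogen from a diazirine to a carbene.

Both reactions have on their left-hand side a three-membered ring of C4, N1 and N7, with a double bond between the two nitrogen atoms, chlorine Cl6 on the ring carbon C4, and a methylene carbon outside the ring as the remaining neighbour of C4. On the right-hand side stand two separate molecules, the carbene and dinitrogen. The bonds C4-N1 and C4-N7 break, and the ring is gone. N1-N7 rises to a triple bond, in a molecule that holds N1 and N7 alone. In the carbene, C4 has two neighbours, Cl6 and the methylene carbon. One group is changed from one member to the other, and it stands on that methylene carbon. The cyanomethyl member bears there a cyanomethyl group, which ends in the cyano group. The trifluoromethoxy member bears there a trifluoromethoxy group, joined through its oxygen atom. On the left-hand side the methylene carbon lies between this group and the ring carbon C4. On the right-hand side it lies between this group and the carbene carbon C4, and the dinitrogen molecule carries no part of the group.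

Reactants and products keep their gas-phase structures, and the solvent model is applied to these in a single-point calculation; the level B3LYP-D3(BJ)/def2-SVP and electronic energy are common to the four reaction energies; lower means more negative or less positive, and a lower member is named only where the two differ by more than 1.0 kcal/mol; one definition serves both members: right-hand side less left-hand side, taken between the separate, relaxed molecules of the two sides. In the gas phase the reaction energy of the cyanomethyl member is 14.2 kcal/mol and that of the trifluoromethoxy member 11.7 kcal/mol; the trifluoromethoxy member's reaction energy is the lower of the two, by 2.5 kcal/mol. In a conductor-like polarizable continuum model of acetonitrile, 12.1 kcal/mol is computed as the reaction energy of the cyanomethyl member, 9.7 kcal/mol as that of the trifluoromethoxy member; the difference comes to 2.4 kcal/mol, and the lower value belongs to the trifluoromethoxy member. On paper, the trifluoromethoxy member's reaction forwards and the cyanomethyl member's backwards add up to an exchange, whose energy is the trifluoromethoxy member's reaction energy less the cyanomethyl member's. Between the gas phase and the conductor-like model of acetonitrile the shifts in reaction energy are -2.1 kcal/mol for the cyanomethyl member, -2.0 kcal/mol for the trifluoromethoxy member; with its sign, the difference is -2.5 kcal/mol before and -2.4 kcal/mol after the change, 0.1 kcal/mol apart. The count for this class covers 75 pairs built from 57 reactions: a reaction energy shifts by 1.6 kcal/mol in the median, a difference by 0.3 kcal/mol (sizes only); eight in ten differences change by 0.5 kcal/mol at most; for the 55 pairs that can be ranked in the gas phase, the ranking in the conductor-like model of acetonitrile is the same in 53, reversed in none and too close to call in 2; this pair is one of the pairs counted for the class. If a further pair from the class is to be judged, estimate the difference in the conductor-like model of acetonitrile by the one in the gas phase; eight times out of ten the two lie within 0.5 kcal/mol; in 53 of the 55 ranked pairs the lower member stays the same; a difference changes by 0.3 kcal/mol in the median, a reaction energy on its own shifts by 1.6 kcal/mol: at least twice as much; agreement between the two settings is counted; the accuracy of the continuum model is a separate matter. Held against that rule, this pair's difference changes by 0.1 kcal/mol, within the rule's 0.5 kcal/mol; in the gas phase as in the conductor-like model of acetonitrile, the lower reaction energy belongs to the trifluoromethoxy member.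

How often such an estimate holds was counted on some computed cases of the class; for further cases it may hold less often.

B3LYP-D3(BJ)/def2-SVP puts the gas-phase reaction energies too high: on the same geometries ωB97M-V/def2-TZVP gives +8.4 kcal/mol for the cyanomethyl member and +5.5 kcal/mol for the trifluoromethoxy member.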